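With `c1(=O)[nH]c(=O)c(C)cn1CO[CH2:9]CO.C1(=O)c2ccccc2C(=O)[N:5]1[O:2]>>C(O)[CH:9]OCn1cc(c([nH]c1=O)=O)C.O=C1[N:5]([OH:2])C(=O)c2c1cccc2` on our board, the forecaster reasoned that the lone pair of the ether oxygen on C9 should stabilise the developing carbon radical and weaken the C9-H9 bond. The reaction is a hydrogen atom transfer to the phthalimide N-oxyl radical. The forecaster had the drawings, the changing bonds, the method and what was asked, and no number.

Let us stay with that argument for a while before anything else goes up on the board. The forecaster expected the neighbouring hydroxymethyl group to work against an electrophilic abstractor only slightly. The forecaster argued that the two carbonyl groups should make the oxyl electrophilic, and it reasoned that delocalisation onto nitrogen should leave the new H9-O2 bond somewhat weaker than the bond broken at C9. The forecaster concluded that the step should be slightly uphill. The forecaster thought that polar character should help at the transition state. Binding between the two partners should add some cost to the barrier, because only part of it would remain at the transition state. For the geometry, the forecaster pictured a transition state a little late, with H9 somewhat beyond the centre. The forecaster judged that the more electronegative oxygen should bond tightly to H9 near the saddle point. It expected H9-O2 to be the shorter of the two partial bonds there.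

Now we turn to the calculation. For the energies, barriers count from the complex of the two partners, in gas-phase electronic energy. The neural network potential OrbMol v2 provided both geometries and energies. The potential was fitted to ωB97M-V/def2-TZVPD. Each electronic energy carries a correction from a small network trained on similar steps at the potential's target DFT level. For the step as a whole we write down a 14.7 kcal/mol reaction energy between the minima at either end, with the products together as one complex. At this level, and between these complexes, the step is further uphill than the forecaster expected. Between C9 and O2 stands a 24.0 kcal/mol barrier. The blind forecast of 15.0 kcal/mol for the barrier was 9.0 kcal/mol too low. The barrier counts from one arrangement and conformer of the partners, and a lower one may exist.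

We take the geometry next, one bond at a time, and begin at the oxyl end. Across the three structures we can mark N5-O2 measuring 1.25 Å at the path's start, N5-O2 measuring 1.33 Å at the transition state and N5-O2 measuring 1.36 Å at the product end of the path. Now we look at the carbon side of H9. In the reactant we find C9-H9 measuring 1.10 Å at the reactant end, and the saddle point has C9-H9 at 1.32 Å at the saddle point. The guess of 1.30 Å for C9-H9 was 0.02 Å too short. That leaves the oxygen side of H9. In the product we find H9-O2 at 0.99 Å at the product end of the path, and the saddle point has H9-O2 measuring 1.22 Å in the transition structure. The forecast of 1.20 Å for H9-O2 proved 0.02 Å too short. Electronic energies include no zero-point energy, and a hydrogen moves in this step.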